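`O=[C:3]1CC[N:4]=[CH:2][NH:9]1`

A carbonyl group sits on C3, a hydrogen on N9 and a hydrogen on C2 in the reaction `O=[C:3]1CC[N:4]=[CH:2][NH:9]1>>[H]/[N:9]=[CH:2]/[N:4]1CC[C:3]1=O`. Sorted by what happens to the bonds, this step stands with steps that start from one molecule, from a public data set, recomputed at one level, in which likewise a carbon-nitrogen bond forms, a carbon-nitrogen bond breaks, a carbon-nitrogen single bond becomes a double bond and a carbon-nitrogen double bond becomes a single bond. The sorting looks at the changing bonds and at which of them share an atom, at nothing beyond in the molecule; the members hold up to 9 non-hydrogen atoms.

What is the reactant? It is a six-membered ring of C3, N9, C2, N4 and two methylene carbons, and the methylene pair links N4 back to C3. C3 carries the carbonyl oxygen and is bonded to N9 and to one methylene carbon. N9 stands between C3 and C2, C2 is double-bonded to N4, and N4 holds the other methylene carbon.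

Which bonds change? C3-N4 forms and N9-C3 breaks. N9-C2 rises to a double bond and C2-N4 drops to a single bond. At the saddle point C3, N4, C2 and N9 form a ring of four atoms.

What is new in the product? A four-membered ring of N4, C3 and the two methylene carbons is closed by the new bond C3-N4. N4 now bears C2 outside that ring, C2 bears its hydrogen and the double bond to N9, and N9 ends the chain with its hydrogen.

Both barriers count from the minimum at the reactant end of the path, at B3LYP-D3(BJ)/def2-SVP in the gas phase, with geometries and harmonic frequencies of that level; in this class one molecule passes through the saddle point. The zero-point energy is the vibrational energy left at absolute zero; the saddle point's share less the starting point's is added to the electronic barrier. With zero-point energy the barrier of this step reads 70.3 kcal/mol, in electronic energy 73.2 kcal/mol: they differ by the correction, -2.9 kcal/mol. In the 76 steps counted for this class the median correction is -2.2 kcal/mol, four in five from -3.1 kcal/mol to -1.5 kcal/mol; this step's correction lies inside that range. To estimate a further step of this class, take 2.2 kcal/mol off its electronic barrier and expect to be within 0.9 kcal/mol, as for at least four in five counted steps. Here: 71.0 kcal/mol with the median correction, 70.3 kcal/mol by the calculation: 0.7 kcal/mol apart, inside the margin.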